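In the nitrone `C/[N+:9]([O-:6])=[CH:1]/c1ccccc1F`, C1 carries one hydrogen and a phenyl ring with fluorine on the carbon next to the point of attachment. N9 carries a methyl group and the formal positive charge, O6 carries the formal negative charge, and C1 and N9 are joined by a double bond. In the alkyne `CS[C:5]#[C:7]C`, the triple bond C5-C7 has a different group at each end: C5 bears a sulfur atom with a methyl group on it, and C7 bears a methyl group. The reaction as drawn is `C/[N+:9]([O-:6])=[CH:1]/c1ccccc1F.CS[C:5]#[C:7]C>>CS[C:5]1=[C:7](C)[C@H:1](c2ccccc2F)[N:9](C)[O:6]1`. As drawn, from left to right, this step is a 1,3-dipolar cycloaddition of a nitrone to an alkyne. The drawing pairs C1 with C7 and O6 with C5, so two bonds form, C1-C7 and O6-C5. C1-N9 drops to a single bond, and C5-C7 is a double bond in the product. The product ring as drawn has five members: O6, C5, C7, C1 and N9. Each keeps its group, and C1 is a stereocentre on the product side.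

At the saddle point between the two sides, the reacting atoms form a ring of five atoms. This saddle point and the minima on both sides were optimised at B3LYP-D3(BJ)/def2-SVP, and every other level named below is a single point on those geometries. How high does the saddle point stand above the separated molecules? How much energy separates the two sides of the step? And how far do these numbers differ from one level to another?

Energies are given in electronic energy at B3LYP-D3(BJ)/def2-SVP in the gas phase and a barrier is counted from the separated molecules, unless something else is named. The calculation finds an 11.1 kcal/mol barrier above the separated molecules, in electronic energy at B3LYP-D3(BJ)/def2-SVP in the gas phase. The step as a whole comes with a reaction energy that comes to -43.4 kcal/mol between the separate, relaxed molecules of the two sides, in electronic energy at B3LYP-D3(BJ)/def2-SVP in the gas phase.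

The next level to take is M06-2X/6-311+G(d,p). Its single points yield a 15.8 kcal/mol barrier above the separated molecules, in electronic energy at M06-2X/6-311+G(d,p)//B3LYP-D3(BJ)/def2-SVP in the gas phase. For the step as a whole they yield a reaction energy that comes to -45.6 kcal/mol between the separate, relaxed molecules of the two sides, in electronic energy at M06-2X/6-311+G(d,p)//B3LYP-D3(BJ)/def2-SVP in the gas phase. Going from B3LYP-D3(BJ)/def2-SVP to M06-2X/6-311+G(d,p)//B3LYP-D3(BJ)/def2-SVP, in electronic energy in the gas phase, raises the barrier, counted from the separated molecules, by 4.7 kcal/mol.

What does a second functional in that basis set give on these structures? The answer comes from ωB97X-D/6-311+G(d,p). Here the saddle point carries a 17.1 kcal/mol barrier above the separated molecules, in electronic energy at ωB97X-D/6-311+G(d,p)//B3LYP-D3(BJ)/def2-SVP in the gas phase. The two sides of the step are separated by a reaction energy that comes to -44.7 kcal/mol between the separate, relaxed molecules of the two sides, in electronic energy at ωB97X-D/6-311+G(d,p)//B3LYP-D3(BJ)/def2-SVP in the gas phase. Going from B3LYP-D3(BJ)/def2-SVP to ωB97X-D/6-311+G(d,p)//B3LYP-D3(BJ)/def2-SVP, in electronic energy in the gas phase, raises the barrier, counted from the separated molecules, by 6.0 kcal/mol.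

The remaining level is PBE0-D3(BJ)/def2-TZVP, with a functional and a basis set of its own. On the same structures it yields a 15.3 kcal/mol barrier above the separated molecules, in electronic energy at PBE0-D3(BJ)/def2-TZVP//B3LYP-D3(BJ)/def2-SVP in the gas phase. For the step as a whole, the single points yield a reaction energy that comes to -44.6 kcal/mol between the separate, relaxed molecules of the two sides, in electronic energy at PBE0-D3(BJ)/def2-TZVP//B3LYP-D3(BJ)/def2-SVP in the gas phase. Going from B3LYP-D3(BJ)/def2-SVP to PBE0-D3(BJ)/def2-TZVP//B3LYP-D3(BJ)/def2-SVP, in electronic energy in the gas phase, raises the barrier, counted from the separated molecules, by 4.2 kcal/mol.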